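The bonds to be made and broken are read off the reaction as drawn, `CC(=O)c1ccc([C-:2]([CH:4]=[CH2:7])[N+:8]#[C:6]C)cc1>>CC(=O)c1ccc([C:2]2=[CH:4][CH2:7][C:6](C)=[N:8]2)cc1`: C6-C7 has to be made, and no bond has to be broken outright. The step drawn here, read from left to right, is a 1,5-electrocyclisation of a C-vinyl nitrile ylide. The reactant is an open chain of five reacting atoms, C7, C4, C2, N8 and C6, in that order, and it carries two formal charges: a negative one on C2 and a positive one on N8. C2 holds three substituents: the vinyl group through C4, N8, and a benzene ring whose para position bears an acetyl group. That ring and its acetyl group lie outside the reacting atoms, and they stand unchanged on both sides of the arrow. C4 bears one hydrogen and is joined to C7 by a double bond; C7 is a methylene end with two hydrogens. N8 is joined to C2 by a single bond and to C6 by a triple bond, and C6 bears a methyl group. The two ends of the chain, C7 and C6, are the atoms that meet. C6-C7 forms, C4-C7 drops to a single bond, C2-C4 rises to a double bond, and C6-N8 drops to a double bond. C2-N8 is drawn as a single bond on both sides. The product is neutral and holds a new five-membered ring of four carbons and one nitrogen, in which C7 is a ring methylene, C2 still bears the acetyl-substituted benzene ring and C6 the methyl group. The geometries come from B3LYP-D3(BJ)/def2-SVP; the barriers, electronic energies in the gas phase, count from the reactant at its lowest located minimum. This step's barrier reads 11.7 kcal/mol at B3LYP-D3(BJ)/def2-SVP and 11.1 kcal/mol at B3LYP-D3(BJ)/def2-TZVP, a move by -0.6 kcal/mol. For that change the class's median is -0.7 kcal/mol over 39 steps computed alike; eight of ten lie between -1.1 kcal/mol and -0.5 kcal/mol; this step lies inside that span. In eight of ten or more of these steps the class's median, added to the barrier at B3LYP-D3(BJ)/def2-SVP, gave the barrier at B3LYP-D3(BJ)/def2-TZVP to within 0.4 kcal/mol: on a next step of the class computed alike allow for that much. This step's own sum, 11.0 kcal/mol, misses its barrier at B3LYP-D3(BJ)/def2-TZVP by 0.1 kcal/mol: within the allowance; without the median added the miss is 0.6 kcal/mol; this step is itself among the 39 steps counted.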